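The drawing says a good deal on its own: `COc1cc(O)c(C(N)=O)c2oc(C(=O)NC3CCN(Cc4c[c:7]([Cl:3])ncn4)CC3)c(C)c12.C1CC[NH:2]C1>>COc1cc(O)c(C(N)=O)c2oc(C(=O)NC3CCN(Cc4c[c:7]([NH+:2]5CCCC5)ncn4)CC3)c(C)c12.[Cl-:3]`. The substrate carries a six-membered ring with two nitrogens in it. Cl3 sits on C7 of that ring; one neighbour of C7 is a ring nitrogen, the other a ring carbon bearing hydrogen. The pyrrolidine is a five-membered ring with one nitrogen. That nitrogen is N2, and outside the ring it bears one hydrogen. Between the two sides, C7-N2 forms and C7-Cl3 breaks. In the product N2 keeps its hydrogen and carries a positive formal charge, and Cl3 stands apart as chloride.

The change drawn is an attack of a neutral amine at a heteroaryl carbon that bears chlorine.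

How high is the barrier of this step? What becomes of that figure when the kind of energy changes, and when the count begins somewhere else?

A figure needs a setting: gas-phase electronic energy is meant, counted from the isolated molecules, except where stated. The neural network potential OrbMol v2 produced both geometries and energies. The calculation gives this step a 5.2 kcal/mol barrier above the isolated molecules, in electronic energy. A single initial conformer stands behind the barrier.

A bare electronic energy is one kind of energy, and free energy is the next one to look at here. The treatment of soft vibrations used next places each vibration between an oscillator and a free rotor, and the softer the vibration, the closer to the rotor. Free energy (low modes treated after Grimme, 1 atm and 298 K) in place of electronic energy lifts the barrier measured from the separate molecules by 16.0 kcal/mol. The step then stands at a 21.2 kcal/mol barrier above the separated molecules, in free energy.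

And what if the count begins with the two partners paired up? Electronic energy gives a 17.0 kcal/mol barrier above the complex of both partners, in electronic energy. From the complex of both partners the electronic barrier is 11.8 kcal/mol higher than from the isolated molecules. Free energy gives a 17.6 kcal/mol barrier above the complex of the two partners, in free energy.

Where does the step go? It has a reaction energy that comes to -17.9 kcal/mol from the first minimum to the last, the products staying together as an ion pair (the zero here is the complex, not the isolated molecules), in electronic energy. The potential imitates ωB97M-V with def2-TZVPD. One shift fitted to DFT on steps of this kind lowered the energy of the saddle point by three tenths of a kcal/mol.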